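Start with what hangs on the reacting atoms. In `COCc1cccc([C:2]#[N+:5][S-:8])c1` the carbon C2 carries an aryl ring, and that ring has a methoxymethyl group in the meta position. C2 is triple-bonded to N5, which bears a formal plus charge, and N5 is bonded to S8, which bears a formal minus charge. So this three-atom chain runs from a carbon with an aryl group on it to a bare sulfur. The alkyne `Cl[C:4]#[CH:7]` has two carbons: C4 carries a chlorine atom and C7 carries a hydrogen.

The chain can add across the alkyne in two ways, and the fork is simply which alkyne carbon goes to C2 and which to S8. On the substituted carbon at sulfur path, C2 bonds to C7 and S8 bonds to C4: `COCc1cccc([C:2]#[N+:5][S-:8])c1.Cl[C:4]#[CH:7]>>COCc1cccc(-[c:2]2[n:5][s:8][c:4](Cl)[cH:7]2)c1`. The chlorine then sits on the ring carbon next to sulfur, as in `COCc1cccc(-[c:2]2[cH:7][c:4](Cl)[s:8][n:5]2)c1`. On the substituted carbon at carbon path, C2 bonds to C4 and S8 bonds to C7: `COCc1cccc([C:2]#[N+:5][S-:8])c1.Cl[C:4]#[CH:7]>>COCc1cccc(-[c:2]2[n:5][s:8][cH:7][c:4]2Cl)c1`. Here the chlorine sits on the ring carbon next to the one with the aryl group, as in `COCc1cccc(-c2nscc2Cl)c1`. Each product has a five-membered ring. The same atoms go into the ring either way, and the two products differ only in where the chlorine sits. Both keep the methoxymethyl group as it was.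

Someone with only these drawings would have to choose. The forecaster reasoned that S8 would be the better nucleophile. It reasoned that the bare carbon C7 would be the most accessible place for the aryl-bearing C2 to reach. The forecaster argued that the aryl group on C2 and the chlorine on C4 would get in each other's way on the substituted carbon at carbon path. The forecaster expected that the substituted carbon at sulfur path would have the lower barrier.

Unless something else is named, an energy here is an electronic energy at ωB97M-V/def2-TZVP on geometries from B3LYP-D3(BJ)/def2-SVP in the gas phase, and a barrier is counted from the separated molecules. The blind forecast that the substituted carbon at sulfur path would have the lower barrier does not hold: the barrier in electronic energy above the separated molecules at ωB97M-V/def2-TZVP//B3LYP-D3(BJ)/def2-SVP in the gas phase on the substituted carbon at carbon path, 12.0 kcal/mol, and that on the substituted carbon at sulfur path, 12.3 kcal/mol, are about the same.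

What do the two saddle points look like? How far a new bond has come can be read as a share of its change in bond order, and by bond order is meant the Wiberg bond order in the IAO basis, at B3LYP-D3(BJ)/def2-SVP. With C7 going to C2 and C4 going to S8, the optimised structure has 2.32 Å for C2-C7 and 2.76 Å for S8-C4 at the transition state of the substituted carbon at sulfur path. C2-C7 stands at 18% of its change in bond order, and S8-C4 stands at 18% of its change in bond order. At the transition state of the substituted carbon at sulfur path, C2-C7 and S8-C4 are about equally far along.

Turn the alkyne round, with C4 going to C2 and C7 going to S8, and the optimised structure has 2.39 Å for C2-C4 and 2.66 Å for S8-C7 at the transition state of the substituted carbon at carbon path. C2-C4 stands at 17% of its change in bond order, and S8-C7 stands at 20% of its change in bond order. At the transition state of the substituted carbon at carbon path, S8-C7 and C2-C4 are about equally far along. As for where these saddle points stand on the way from the starting molecules to the ring, the transition state is early in both paths.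

Now the barriers side by side. The barrier in electronic energy above the separated molecules at ωB97M-V/def2-TZVP//B3LYP-D3(BJ)/def2-SVP in the gas phase of the substituted carbon at sulfur path and that of the substituted carbon at carbon path lie 0.3 kcal/mol apart, which counts as about the same. The substituted carbon at carbon path and the substituted carbon at sulfur path lie too close to name a winner.

The finished rings come next, with the chlorine in its two places: the reaction energy in electronic energy between the separate, relaxed molecules of the two sides at ωB97M-V/def2-TZVP//B3LYP-D3(BJ)/def2-SVP in the gas phase on the substituted carbon at carbon path, -90.8 kcal/mol, and that on the substituted carbon at sulfur path, -90.6 kcal/mol, are about the same. The method behind the geometries has its own pair of barriers: the barrier in electronic energy above the separated molecules at B3LYP-D3(BJ)/def2-SVP in the gas phase on the substituted carbon at carbon path, 7.7 kcal/mol, and that on the substituted carbon at sulfur path, 8.5 kcal/mol, are about the same.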